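The forecaster saw the structures, the bonds that change, the level, the medium and the question, and it saw no number of the calculation. The reaction as drawn:

`c1cc(-c2[nH]nnn2)c(cc1)-c1ccc([C@H]2n3c(C(C(=O)O)=CC2)[c:4](nc3CCCC)[Cl:9])cc1.C(CC)[NH2:6]>>[NH2+:6]([c:4]1c2n(c(CCCC)n1)[C@H](c1ccc(cc1)-c1c(cccc1)-c1[nH]nnn1)CC=C2C(=O)O)CCC.[Cl-:9]`

In kind, the step is an attack by a neutral amine at a chlorine-bearing heteroaryl carbon. The substrate holds a five-membered ring with two nitrogen atoms. Chlorine sits on C4 of that ring. Across the step C4-N6 forms and C4-Cl9 breaks. Both reactants are neutral, and the products are a cation, with N6 bearing the positive charge, and chloride.

The forecaster reasoned that no base would take up the proton in the gas phase and that nothing there would stabilise the charges. It reasoned that the step must build a separated pair of charges, and it judged this the main item in the barrier. The forecaster judged the ring a poor electrophile, and it expected only limited help from the neighbouring ring nitrogen and the conjugated acid. The forecaster concluded that a stable addition intermediate was unlikely in the gas phase. It pictured one transition state with C4 close to tetrahedral and C4-N6 close to a normal single bond. It expected C4-Cl9 to be strongly stretched because the departing chloride would carry much of the negative charge.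

Now the calculation. OrbMol v2 (a neural network potential) supplied structures and energies. The scale is gas-phase electronic energy, from the separated molecules.

Height first. The calculation finds a barrier of 26.5 kcal/mol. The blind guess of 45.0 kcal/mol for the barrier turned out 18.5 kcal/mol too high. The path started from one starting conformer.

Next, the two bonds themselves. GFN2-xTB gave charges and Wiberg bond orders. The saddle point carries C4-N6 with a bond order of 0.45 at the saddle point beside C4-Cl9 with a bond order of 0.84.

Lengths come last in these notes. On the nitrogen side, the product has C4-N6 of length 1.44 Å in the path's last minimum, and the computed saddle point has a C4-N6 distance of 1.84 Å in the transition structure. The forecast of 1.62 Å for C4-N6 turned out 0.22 Å too short. On the chlorine side, the reactant has C4-Cl9 of length 1.71 Å at the reactant end of the path, and the saddle point has a C4-Cl9 length of 1.85 Å in the transition state. The forecast of 2.35 Å for C4-Cl9 came out 0.50 Å too long. The potential stands in for ωB97M-V/def2-TZVPD. The energy of the saddle point was lowered by three tenths of a kcal/mol, a shift fitted to DFT on like steps.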